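Could you walk me through which bonds change in this reaction, and in what sequence?

Gladly, and we start at the reactant end of the path, with the structures as drawn: `N#CC[CH:10]=[CH2:6].O=[N+]([O-])c1ccc([C:7](=[O:8])[O:9][OH:2])cc1>>N#CC[C@H:10]1[CH2:6][O:2]1.O=[N+]([O-])c1ccc([C:7]([OH:8])=[O:9])cc1`. The step drawn here, read from left to right, is an epoxidation of an alkene by a peracid (the Prilezhaev reaction).

On the left, C10 and C6 share a double bond. C10 carries the cyanomethyl group, and C6 is a methylene end. In the other partner, C7 carries O8 as its doubly bonded oxygen and O9 as its singly bonded one, O9 is joined to O2, and O2 holds H2. The benzene ring on C7 also bears a nitro group. On the right, O2 is bonded to both C6 and C10 in a three-membered ring, the former H2 is bonded to O8, and C7 keeps both O8 and O9. So three bonds form, C6-O2, C10-O2 and H2-O8, and two break, O2-H2 and O2-O9. Along with these, C6-C10 drops to a single bond, C7-O8 drops to a single bond, and O9-C7 rises to a double bond.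

To read the path, we need its conventions. Unless something else is named, barriers are counted from the complex of the two partners and given in electronic energy, in the gas phase, at B3LYP-D3(BJ)/def2-SVP. And bond orders are Wiberg bond orders in the IAO basis and charges are IAO charges.

Take O2 and its distances to C6 and C10, then H2 and its distance to O8. In the calculation, at 3% of the stretch of the path in which the bonds change, the electronic energy at B3LYP-D3(BJ)/def2-SVP in the gas phase is 9.7 kcal/mol above the complex of the two partners, with C6-O2 at 2.49 Å (bond order 0.05), C10-O2 at 2.38 Å (0.06), H2-O8 at 1.72 Å (0.10), O2-H2 at 0.99 Å (0.75), O2-O9 at 1.48 Å (0.91).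

Where does the transition state lie? The transition state lies at 42% of the stretch of the path in which the bonds change. For the height of that point, the path has a barrier that comes to 19.8 kcal/mol in electronic energy above the complex of the two partners at B3LYP-D3(BJ)/def2-SVP in the gas phase. Beside it stands a barrier that comes to 28.4 kcal/mol in electronic energy above the complex of the two partners at ωB97M-V/def2-TZVP//B3LYP-D3(BJ)/def2-SVP in the gas phase.

How far have the bonds come on average at the transition state? The several forming and breaking bonds have made 29% of their change in bond order at the transition state, on average: by that measure (under 40% early, over 60% late) it is early; where it lies on the way, in per cent of the stretch, is another measure. And how do the two new bonds to O2 compare there? C10-O2 and C6-O2 are about equally far along at the transition state. Which has come further there, O2-O9 or O2-H2? O2-O9 is further along than O2-H2 at the transition state.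

Do the bonds change together or one after the other? Along the path O2-O9 changes before O2-H2, and along the path C10-O2 changes before O2-H2. For the hydrogen, along the path H2-O8 and O2-H2 change together. The path runs in one stage.

Turn now to H2, bonded to O2 on the left and to O8 on the right. Then, on the computed path, at 98% of the stretch of the path in which the bonds change, the electronic energy at B3LYP-D3(BJ)/def2-SVP in the gas phase is 27.4 kcal/mol below the complex of the two partners, with C6-O2 at 1.63 Å (bond order 0.86), C10-O2 at 1.54 Å (0.88), H2-O8 at 1.01 Å (0.68), O2-H2 at 1.57 Å (0.17), O2-O9 at 2.28 Å (0.03). The point at 98% of that stretch is not the path's end: its energy stands 29.3 kcal/mol above the minimum at the product end of the path. The calculation gives a reaction energy that comes to -56.7 kcal/mol in electronic energy between the minima at the two ends of the path at B3LYP-D3(BJ)/def2-SVP in the gas phase.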